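Look first at what sits on the atoms that will react. The diazo compound is `C[CH:1]=[N+:2]=[N-:9]`. Its end carbon C1 carries a methyl group and one hydrogen, N2 in the middle has a formal positive charge, and the terminal N9 has a formal negative charge and nothing else attached. The alkyne is `c1cc(C[C:3]#[CH:4])co1`. Its end carbon C4 carries one hydrogen, while C3 carries a methylene group that leads on to a furan ring. The furan ring stands one carbon away from the triple bond and keeps its drawn form on both sides of the reaction.

C1 and N9 are the two ends that bond to the alkyne, and the alkyne can be met in two ways. On the substituted carbon at carbon path, C1 bonds to C3 and N9 bonds to C4: `C[CH:1]=[N+:2]=[N-:9].c1cc(C[C:3]#[CH:4])co1>>C[C@@H:1]1[N:2]=[N:9][CH:4]=[C:3]1Cc1ccoc1`. The ring that results is `C[C@@H:1]1[N:2]=[N:9][CH:4]=[C:3]1Cc1ccoc1`, running C1, N2, N9, C4, C3, with the methyl-bearing carbon next to the carbon with the furylmethyl arm. On the substituted carbon at nitrogen path, C1 bonds to C4 and N9 bonds to C3: `C[CH:1]=[N+:2]=[N-:9].c1cc(C[C:3]#[CH:4])co1>>C[C@@H:1]1[N:2]=[N:9][C:3](Cc2ccoc2)=[CH:4]1`. That ring is `C[C@H:1]1[CH:4]=[C:3](Cc2ccoc2)[N:9]=[N:2]1`, running C1, N2, N9, C3, C4, and here the furylmethyl arm stands next to nitrogen while C1 has the bare C4 beside it. Each path forms two bonds and closes a five-membered ring. In both drawings C1-N2 drops to a single bond, and the carbon-carbon triple bond ends as a double bond.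

The forecaster reasoned that C1 would be the nucleophilic end, with the methyl group pushing electron density toward it. It reasoned that the furylmethyl arm would act as a weak donor at C3 and, probably mistakenly, that C4 would be the better acceptor; such a donor usually makes C4 the more nucleophilic end of the alkyne. The forecaster expected the methyl group and the arm to get in each other's way if C1 met C3. The forecaster expected that the substituted carbon at nitrogen path would have the lower barrier.

Energies are given in electronic energy at ωB97M-V/def2-TZVP//B3LYP-D3(BJ)/def2-SVP in the gas phase and a barrier is counted from the separated molecules, unless something else is named. The blind forecast that the substituted carbon at nitrogen path would have the lower barrier does not hold: the barrier in electronic energy above the separated molecules at ωB97M-V/def2-TZVP//B3LYP-D3(BJ)/def2-SVP in the gas phase on the substituted carbon at nitrogen path, 14.1 kcal/mol, and that on the substituted carbon at carbon path, 13.7 kcal/mol, are about the same.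

Now follow each path to its saddle point. In both, the reacting atoms at the transition state form a ring of five atoms: C1, N2, N9 and the two alkyne carbons. The bond orders are of Wiberg's kind, in the IAO basis and the charges are IAO charges, at B3LYP-D3(BJ)/def2-SVP. How far have the new bonds come at that point? C1-C3 stands at 29% of its change in bond order at the transition state of the substituted carbon at carbon path, and N9-C4 stands at 23% of its change in bond order. In the rival, C1-C4 stands at 29% of its change in bond order at the transition state of the substituted carbon at nitrogen path, and N9-C3 stands at 21% of its change in bond order. The transition state is early in both paths.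

Setting the two paths side by side, the barrier in electronic energy above the separated molecules at ωB97M-V/def2-TZVP//B3LYP-D3(BJ)/def2-SVP in the gas phase of the substituted carbon at carbon path and that of the substituted carbon at nitrogen path lie 0.4 kcal/mol apart, which counts as about the same. The substituted carbon at carbon path and the substituted carbon at nitrogen path lie too close to name a winner.

Next come the atoms at the reacting ends. The two paths are about the same in the charge on C1 and the charge on N9, all at the transition state. The alkyne carbons carry charges as well: the calculation finds C3 with a charge of -0.07 e at the transition state of the substituted carbon at carbon path and C4 with a charge of -0.26 e. The rival shows C3 with a charge of -0.06 e at the transition state of the substituted carbon at nitrogen path and C4 with a charge of -0.26 e.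

For the finished ring the calculation has a reaction energy of -59.9 kcal/mol in electronic energy between the separate, relaxed molecules of the two sides at ωB97M-V/def2-TZVP//B3LYP-D3(BJ)/def2-SVP in the gas phase on the substituted carbon at carbon path. Its rival comes to a reaction energy of -60.9 kcal/mol in electronic energy between the separate, relaxed molecules of the two sides at ωB97M-V/def2-TZVP//B3LYP-D3(BJ)/def2-SVP in the gas phase on the substituted carbon at nitrogen path.

The same two transition states have a second pair of barriers, and the barrier in electronic energy above the separated molecules at B3LYP-D3(BJ)/def2-SVP in the gas phase on the substituted carbon at nitrogen path, 10.9 kcal/mol, and that on the substituted carbon at carbon path, 10.3 kcal/mol, are about the same.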